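`CC(O)[NH:8][C:2](=O)[CH:5]=O`

Bonds to make and break here: C5-H8 has to form, N8-H8 and C2-C5 have to break, and the drawing is `CC(O)[NH:8][C:2](=O)[CH:5]=O>>CC(O)[N:8]=[C:2]=O.O=[CH2:5]`. The class of this step gathers steps that start from one molecule, drawn from two public data sets and recomputed at one level, in each of which, as here, a carbon-hydrogen bond forms, a carbon-carbon bond breaks, a hydrogen-nitrogen bond breaks and a carbon-nitrogen single bond becomes a double bond. The class takes in which changing bonds share an atom and leaves out all else in a structure; in size the members go up to 9 non-hydrogen atoms. Note to self on the reactant: it is one open chain with no ring anywhere. Reading along it, a methyl group and a hydroxyl group share one carbon, and that carbon is bonded to N8. N8 is an amide nitrogen with three partners: that substituted carbon, H8 and C2. C2 is the amide carbonyl carbon, with a doubly bonded oxygen, N8 and C5 around it. C5 is an aldehyde carbon, with a doubly bonded oxygen, a hydrogen of its own and C2. Two carbonyl groups stand side by side, joined by C2-C5. Counted along the bonds, H8 lies three bonds from C5. At the saddle point the reacting atoms N8, C2, C5 and H8 form a ring of four atoms. The one molecule ends up as two. New in the products: N8-C2 rises to a double bond in an isocyanate, where C2 bears N8 and its oxygen alone. C5-H8 is the new bond in formaldehyde, where C5 bears two hydrogens and the oxygen. Both barriers count from the minimum at the reactant end of the path, at B3LYP-D3(BJ)/def2-SVP, with geometries and harmonic frequencies of that level, as an ideal gas at 298.15 K and 1 atm; in this class one molecule passes through the saddle point. The Gibbs free energy of activation is the electronic barrier plus the changes in zero-point energy and thermal enthalpy, plus the entropy term, which is minus the temperature times the change in entropy. In free energy the barrier of this step reads 84.8 kcal/mol, in electronic energy 92.1 kcal/mol: they differ by the correction, -7.3 kcal/mol. By itself the entropy term is -1.7 kcal/mol: on one molecule's way to the saddle point, translation and nearly all rotation stay as they were. 163 of this class's steps give a median correction of -5.2 kcal/mol; their middle four fifths span -7.4 kcal/mol to -3.5 kcal/mol; the step told here lies inside that range. The rule to carry over: electronic barrier less 5.2 kcal/mol gives the barrier in free energy, within 2.2 kcal/mol for at least four in five counted steps. On this step the rule predicts 86.9 kcal/mol, the calculation finds 84.8 kcal/mol, 2.1 kcal/mol away, inside the margin.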